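Student: For the step `Fc1ccccc1/[CH:3]=[CH:9]/[CH2:1][N:4]=[N+:6]=[N-:5]>>Fc1ccccc1[C@H:3]([N:5]=[N+:6]=[N-:4])[CH:9]=[CH2:1]`, which bonds have to be made and broken, and what sits at the reacting atoms?

Tutor: The bond to be made is N5-C3, and the bond to be broken is N4-C1. The step drawn here, read from left to right, is a [3,3]-sigmatropic shift of an allylic azide (Winstein rearrangement). Reactant and product hold the same atoms, so this is the isomerisation of one molecule. Read the reactant from its aromatic end. A benzene ring carries fluorine at the ortho position to its link with C3. C3 bears that ring and one hydrogen, and a trans double bond joins it to C9, which also bears one hydrogen. A single bond joins C9 to C1, a methylene carbon. C1 bears the azide group through N4. The azide is a chain of three nitrogens: N4, then N6 with the formal positive charge, then the terminal N5 with the formal negative charge. So C3 and N5, the two atoms of the new bond, stand at the two ends of a chain of six atoms: C3, C9, C1, N4, N6, N5. In the same step C9-C3 drops to a single bond and C1-C9 rises to a double bond. None of the bonds of the benzene ring is among those that change, and neither is the carbon-fluorine bond. In the product, C3 is a stereocentre as drawn and bears the azide through N5, the fluorinated ring, one hydrogen and a vinyl group that ends in the methylene C1. N6 is still the central nitrogen, and the formal negative charge now stands on the terminal N4.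

On geometries from B3LYP-D3(BJ)/def2-SVP throughout: electronic energies in the gas phase, with barriers from the reactant at its lowest located minimum. The barrier of this step: 25.3 kcal/mol at B3LYP-D3(BJ)/def2-SVP; 28.0 kcal/mol at ωB97M-V/def2-TZVP; the move, +2.7 kcal/mol. In its class, 46 steps computed alike, the same change comes to +2.6 kcal/mol in the median and to between +2.3 kcal/mol and +3.3 kcal/mol in eight of ten: this step lies inside that span. Add the class's median to a barrier at B3LYP-D3(BJ)/def2-SVP: in eight of ten or more of these steps the sum lay within 0.7 kcal/mol of the barrier at ωB97M-V/def2-TZVP; on a next step of the class allow for as much. This step's own sum, 27.9 kcal/mol, misses its barrier at ωB97M-V/def2-TZVP by 0.1 kcal/mol: within the allowance; without the median added the miss is 2.7 kcal/mol; this step is itself among the 46 steps counted.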